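Our board shows `FC(F)(F)[C:2]([CH:3]=[CH2:9])=[O:6].C[C:8](c1c(F)c(F)c(F)c(F)c1F)=[CH2:1]>>C[C@:8]1(c2c(F)c(F)c(F)c(F)c2F)[O:6][C:2](C(F)(F)F)=[CH:3][CH2:9][CH2:1]1`. The forecaster thought that the trifluoromethyl group on C2 would make the chain from O6 through C2 and C3 to C9 strongly electrophilic. Reading the drawing, we see two new bonds, C9-C1 and O6-C8, and these close a ring of six atoms. C2-O6 drops to a single bond, C3-C2 rises to a double bond, C9-C3 drops to a single bond, and C1-C8 drops to a single bond. C8 bears a methyl group and a pentafluorophenyl ring. Partner A is `[CH2:9]=[CH:3][C:2](=[O:6])C(F)(F)F`, which bears C2, C3, O6 and C9, and partner B is `[CH2:1]=[C:8](C)c1c(F)c(F)c(F)c(F)c1F`, which bears C1 and C8. As drawn, from left to right, this step is a hetero-Diels-Alder reaction of a heterodiene with an alkene.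

The forecaster reasoned that C1 should be the nucleophilic end of the alkene and that C9-C1 should do the work. It expected positive charge to build at C8 as that bond formed. The forecaster argued that the methyl group and the aryl ring should stabilise that charge. It thought that the five fluorines would blunt the donation from the ring and would raise the barrier. The forecaster pictured O6-C8 as still long at the transition state. It reasoned that the charge should gather at C8 and that the oxygen should close late onto a tertiary carbon. The forecaster judged the alkene to be only modestly electron rich. It concluded that the two bonds would form unevenly and that the transition state would be central overall.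

Now we turn to the calculation, and we fix the convention before any energy: unless something else is named, an energy here is a free energy (low modes after Grimme, 1 atm) at ωB97M-V/def2-TZVP on geometries from B3LYP-D3(BJ)/def2-SVP in the gas phase and a barrier is counted from the complex of the two partners. The transition state computed for this step is the exo one. Endo and exo go by the alkene's methyl group here, and not by its aryl group. We begin with the frontier orbitals. Partner B brings the HOMO of partner B at -7.0 eV at B3LYP-D3(BJ)/def2-SVP, and partner A brings the LUMO of partner A at -2.7 eV at B3LYP-D3(BJ)/def2-SVP. The opposite pairing has the HOMO of partner A at -7.9 eV at B3LYP-D3(BJ)/def2-SVP and the LUMO of partner B at -1.3 eV at B3LYP-D3(BJ)/def2-SVP. The gap from the HOMO of partner B to the LUMO of partner A at B3LYP-D3(BJ)/def2-SVP, 4.4 eV, is smaller than the gap from the HOMO of partner A to the LUMO of partner B at B3LYP-D3(BJ)/def2-SVP, 6.6 eV.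

Bending the two molecules toward each other has its price. The calculation asks 16.4 kcal/mol of electronic energy to distort partner A into its transition-state shape at B3LYP-D3(BJ)/def2-SVP in the gas phase, and it asks 13.2 kcal/mol of electronic energy to distort partner B into its transition-state shape at B3LYP-D3(BJ)/def2-SVP in the gas phase. Against that price stands an electronic interaction energy of -22.7 kcal/mol between the two distorted partners at the transition state at B3LYP-D3(BJ)/def2-SVP in the gas phase.

Next comes the climb in free energy, which we can follow across several methods. With the saddle point and the minima on both sides kept as optimised at B3LYP-D3(BJ)/def2-SVP, the barrier in free energy (low modes after Grimme, 1 atm) above the complex of the two partners in the gas phase comes to 20.8 kcal/mol at B3LYP-D3(BJ)/def2-SVP, 22.8 kcal/mol at B3LYP/6-31G(d), 25.3 kcal/mol at M06-2X/6-311+G(d,p), 19.8 kcal/mol at PBE0-D3(BJ)/def2-TZVP and 27.9 kcal/mol at ωB97M-V/def2-TZVP. The blind forecast of 27.0 kcal/mol for the barrier in free energy (low modes after Grimme, 1 atm) above the complex of the two partners at ωB97M-V/def2-TZVP//B3LYP-D3(BJ)/def2-SVP in the gas phase turned out 0.9 kcal/mol too low, which counts as a hit.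

Let us walk over to the geometry and take the new carbon-carbon bond. The product has a C9-C1 distance of 1.53 Å at the product end of the path, and the optimised saddle point has a C9-C1 distance of 1.91 Å at the transition state. The forecast of 2.10 Å for C9-C1 turned out 0.19 Å too long.

The carbon-oxygen bond gets the same treatment. Its product value is an O6-C8 distance of 1.44 Å at the product end of the path, and the saddle point shows an O6-C8 distance of 2.63 Å at the transition state. The forecast of 2.75 Å for O6-C8 turned out 0.12 Å too long, which counts as a hit.

Distances are one measure, and bond orders give us another: the bond orders are of Wiberg's kind, in the IAO basis, at B3LYP-D3(BJ)/def2-SVP. For the two new bonds we read a C9-C1 bond order of 0.55 at the transition state and an O6-C8 bond order of 0.11. Along the chain from C9 to O6 the computed structure has a C9-C3 bond order of 1.35, a C3-C2 bond order of 1.29 and a C2-O6 bond order of 1.59. In the alkene we find a C1-C8 bond order of 1.37. Now we ask how far each new bond has travelled. C9-C1 has covered 54% of the way to its product bond order, and O6-C8 has covered 13% of the way to its product bond order. The two forming bonds have made 34% of their change in bond order on average. The blind forecast that the transition state would be central does not hold: the transition state is early.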